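What did the forecaster have in hand, and what was missing? It had the two drawn molecules, the list of bonds that change, the method and the question. It had no geometry, no energy and no bond order. The structures themselves say this much: partner A is `[CH2:1]=[N+:3]([O-:4])C1CC1`, which bears C1, N3 and O4, and partner B is `[CH2:2]=[CH:7]CC#N`, which bears C2 and C7. Written with labels, the step is `C1CC1[N+:3](=[CH2:1])[O-:4].N#CC[CH:7]=[CH2:2]>>N#CC[C@H:7]1[O:4][N:3](C2CC2)[CH2:1][CH2:2]1`. C1 is a methylene carbon doubly bonded to N3, which carries the cyclopropyl ring and the formally negative O4. C2 is the terminal methylene of the alkene, and C7 is the inner alkene carbon, bearing the cyanomethyl arm. C1-C2 forms and O4-C7 forms, so a ring of five atoms closes in the product.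

From the structures alone the forecaster reasoned toward a barrier. It reasoned that the cyano group is separated from the double bond by a methylene link, so that its pull should shift the alkene orbitals only mildly. The cyclopropyl group was thought to be a spectator on nitrogen. The forecaster concluded that the barrier should be that of an ordinary, unactivated addition of this kind. For the geometry, the forecaster argued that the carbon-carbon contact would close more readily, since both ends are unsubstituted carbons. It therefore expected the carbon-oxygen contact to the substituted carbon to be the longer of the two at the saddle point. The forecaster judged that both distances would still be remote from their final values and that the reactants would be only mildly deformed, so that the transition state should come early.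

What has to be known first is the geometry. How long is the carbon-carbon contact at the saddle point? The optimised structure has C1-C2 measuring 2.13 Å at the transition state, against C1-C2 measuring 1.54 Å at the product end of the path. On this distance, the blind forecast of 2.20 Å for C1-C2 at the transition state was 0.07 Å too long, which counts as a hit. And the contact to oxygen? Here the geometry shows O4-C7 measuring 2.12 Å, with O4-C7 measuring 1.43 Å at the product end of the path. The blind forecast of 2.35 Å for O4-C7 at the transition state was 0.23 Å too long.

A length says nothing yet on how much bonding there is, and that needs a definition: bond orders are Wiberg bond orders in the IAO basis and charges are IAO charges, at B3LYP-D3(BJ)/def2-SVP. By that count, C1-C2 has made 44% of its change in bond order at the transition state, and O4-C7 has made 36% of its change in bond order. For the pair, on average the two forming bonds stand at 40% of their change in bond order. As to where the saddle point lies on the path, the blind forecast that the transition state would be early holds: the transition state is early.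

How much does it cost to bring each molecule into shape? Before any energy the convention must be fixed: the level is ωB97M-V/def2-TZVP//B3LYP-D3(BJ)/def2-SVP in the gas phase and the energies are given in electronic energy with zero-point energy, unless something else is named; a barrier is counted from the separated molecules. The path computed for this step runs through the endo saddle point, though the exo one is lower in energy. The analysis of the fragments finds 19.3 kcal/mol of electronic energy to distort partner A into its transition-state shape at B3LYP-D3(BJ)/def2-SVP in the gas phase. The alkene side takes 9.9 kcal/mol of electronic energy to distort partner B into its transition-state shape at B3LYP-D3(BJ)/def2-SVP in the gas phase. Set against these stands an electronic interaction energy of -20.7 kcal/mol between the two distorted partners at the transition state at B3LYP-D3(BJ)/def2-SVP in the gas phase.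

How high is the barrier itself? In the calculation the step has a barrier in electronic energy with zero-point energy above the separated molecules at ωB97M-V/def2-TZVP//B3LYP-D3(BJ)/def2-SVP in the gas phase that comes to 15.5 kcal/mol. Against that figure, the blind forecast of 14.5 kcal/mol for the barrier in electronic energy with zero-point energy above the separated molecules at ωB97M-V/def2-TZVP//B3LYP-D3(BJ)/def2-SVP in the gas phase was 1.0 kcal/mol too low, which counts as a hit.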